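Look at the two reactants before anything else. The one is `O[CH:5]=[O:3]`: the carbonyl carbon C5 carries a hydroxyl group and a hydrogen and is double-bonded to O3. The other is `N/[CH:6]=[CH:4]\O`: an alkene in which C6 bears an amino group and C4 bears a hydroxyl group. The product is `N[CH:6]1[C@H:5](O)[O:3][C@H:4]1O`, a ring of four atoms made of C6, C5, O3 and C4.

Which bonds have to change? C6-C5 forms and C4-O3 forms. These are the two new bonds of the ring. In the drawn structures C4-C6 drops to a single bond, and C5-O3 drops to a single bond as well. Every carbon of the new ring keeps the group it had: the amino group on C6, one hydroxyl group on C5 and one on C4.

What would you say from the structures alone? A forecaster who saw only the structures reasoned that a four-centre closure of this kind should be uneven in its two new bonds. The forecaster judged C5 to be the only good electrophile in the system. It reasoned that the hydroxyl group on C4 should make C6 the nucleophilic carbon, while the amino group on C6 would push the other way. The forecaster concluded that the carbon-carbon bond should be the more advanced one at the saddle point, and that the carbon-oxygen contact would be the longer of the two. For the barrier, the forecaster argued that the amino and hydroxyl groups should ease the charge separation, but that the gas phase would offer nothing to support separated charges.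

Now the saddle point itself, where the reacting atoms make a ring of four. How long are the two new bonds there? The calculation gives lengths of 1.73 Å for C6-C5 and 2.20 Å for C4-O3 at the transition state. On the carbon-carbon distance, the forecast of 2.00 Å for C6-C5 came out 0.27 Å too long. On the carbon-oxygen distance, the forecast of 2.35 Å for C4-O3 came out 0.15 Å too long, which counts as a hit.

Lengths of two different kinds of bond are awkward to set side by side, so you turn to bond orders. A word on what these mean here: the charges are IAO charges and the bond orders are of Wiberg's kind, in the IAO basis, at B3LYP-D3(BJ)/def2-SVP on the data set's geometries. On how far each has come: C6-C5 has made 68% of its change in bond order at the transition state, and C4-O3 has made 28% of its change in bond order. On which of the two is further along: the blind forecast that C6-C5 would be further along than C4-O3 at the transition state holds: at the transition state, C6-C5 is further along than C4-O3. What about the two double bonds of the reactants? The calculation gives C4-C6 with a bond order of 1.12 at the transition state and C5-O3 with a bond order of 1.22. Where does the charge sit in the four-membered ring? The calculation finds O3 with a charge of -0.66 e and C4 with a charge of 0.25 e. Does the saddle point look like one side or the other? By the calculation, the two forming bonds have made 48% of their change in bond order on average, and the transition state is central.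

Only now do you need energies, and you need their convention with them: the level is B3LYP-D3/TZVP in the gas phase and the energies are given in electronic energy, unless something else is named; a barrier is counted from the separate reactants, each as the data set optimised it on its own. The energies are the RGD1 data set's own, at B3LYP-D3/TZVP; the set assigned the saddle point to this reaction with a trained classifier and reports no path followed from it at a DFT level; bond orders and charges are ours, at B3LYP-D3(BJ)/def2-SVP on the data set's geometries. How high is the climb? The calculation gives a 44.0 kcal/mol barrier in electronic energy at B3LYP-D3/TZVP in the gas phase (above the separate reactants, each as the data set optimised it on its own). On this number, the blind forecast of 30.0 kcal/mol for the barrier in electronic energy at B3LYP-D3/TZVP in the gas phase (above the separate reactants, each as the data set optimised it on its own) came out 14.0 kcal/mol too low. How do the two sides compare? The calculation gives a reaction energy of 2.2 kcal/mol in electronic energy at B3LYP-D3/TZVP in the gas phase (between the molecules of the two sides, each as the data set optimised it on its own). And for the way back, opening the ring again, the calculation gives a reverse barrier of 41.9 kcal/mol in electronic energy at B3LYP-D3/TZVP in the gas phase (above the product as the data set optimised it on its own). A second calculation, at the more reliable ωB97M-V/def2-TZVP//B3LYP-D3(BJ)/def2-SVP and with each molecule at its lowest located minimum, gives this step a forward barrier of 51.2 kcal/mol.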